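`O=[S@:6](c1cc(F)cc(F)c1)[O:4][CH2:9][C:5](Cl)=[CH2:1]`

A: When someone quotes "the barrier" for this sulfur step, which number do they mean?

B: Start with the ring of five atoms in which the bonds change: S6, O4, C9, C5 and C1, in `O=[S@:6](c1cc(F)cc(F)c1)[O:4][CH2:9][C:5](Cl)=[CH2:1]>>O=[S:6](c1cc(F)cc(F)c1)([CH2:1][C:5](Cl)=[CH2:9])=[O:4]`. Read round that ring. C1-S6 forms and C9-O4 breaks. C5-C9 rises to a double bond, C1-C5 drops to a single bond, and O4-S6 rises to a double bond. The chlorine stays on C5, and the difluorophenyl ring stays on S6. The step drawn here, read from left to right, is a [2,3] rearrangement of an allyl sulfinate to an allyl sulfone.

Between these two structures stands one saddle point, and your question has several parts. How high is that point above the reactant? Does the number move when we change the kind of energy? Does it move with the standard state?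

Let us fix the convention now: the level is ωB97M-V/def2-TZVP//B3LYP-D3(BJ)/def2-SVP in the gas phase, the energies are given in electronic energy and a barrier is counted from the reactant at its lowest located minimum, unless something else is named. The calculation finds a barrier that comes to 37.7 kcal/mol in electronic energy above the reactant at its lowest located minimum at ωB97M-V/def2-TZVP//B3LYP-D3(BJ)/def2-SVP in the gas phase.

Now walk through the kinds of energy one at a time, with the saddle point itself left as it is. Zero-point energy is the next term to bring in. With it, the step has a barrier that comes to 36.4 kcal/mol in electronic energy with zero-point energy above the reactant at its lowest located minimum at ωB97M-V/def2-TZVP//B3LYP-D3(BJ)/def2-SVP in the gas phase. Going from electronic energy to electronic energy with zero-point energy at B3LYP-D3(BJ)/def2-SVP in the gas phase lowers the barrier, counted from the reactant at its lowest located minimum, by 1.3 kcal/mol.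

Enthalpy comes next, and here the step shows a barrier that comes to 36.2 kcal/mol in enthalpy above the reactant at its lowest located minimum at ωB97M-V/def2-TZVP//B3LYP-D3(BJ)/def2-SVP in the gas phase. Going from electronic energy to enthalpy at B3LYP-D3(BJ)/def2-SVP in the gas phase lowers the barrier, counted from the reactant at its lowest located minimum, by 1.5 kcal/mol.

Free energy is the following kind. The same saddle point now stands at a barrier that comes to 37.0 kcal/mol in free energy (harmonic, 1 atm) above the reactant at its lowest located minimum at ωB97M-V/def2-TZVP//B3LYP-D3(BJ)/def2-SVP in the gas phase. Going from electronic energy to free energy (harmonic, 1 atm) at B3LYP-D3(BJ)/def2-SVP in the gas phase moves the barrier, counted from the reactant at its lowest located minimum, by 0.7 kcal/mol: the two values count as about the same.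

What about the treatment of the low modes? That choice brings a barrier that comes to 36.6 kcal/mol in free energy (low modes after Grimme, 1 atm) above the reactant at its lowest located minimum at ωB97M-V/def2-TZVP//B3LYP-D3(BJ)/def2-SVP in the gas phase.

The last choice is the standard state. A standard state is the reference concentration or pressure to which a free energy is referred, and for a dissolved species that reference is a fixed molar concentration. On that footing the step has a barrier that comes to 37.0 kcal/mol in free energy (harmonic, 1 M) above the reactant at its lowest located minimum at ωB97M-V/def2-TZVP//B3LYP-D3(BJ)/def2-SVP in the gas phase. Going from electronic energy to free energy (harmonic, 1 M) at B3LYP-D3(BJ)/def2-SVP in the gas phase moves the barrier, counted from the reactant at its lowest located minimum, by 0.7 kcal/mol: the two values count as about the same. With the low modes treated as before, the step shows a barrier that comes to 36.6 kcal/mol in free energy (low modes after Grimme, 1 M) above the reactant at its lowest located minimum at ωB97M-V/def2-TZVP//B3LYP-D3(BJ)/def2-SVP in the gas phase.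

Where does the step lead?

The computed path has a reaction energy that comes to 2.9 kcal/mol in electronic energy between the minima at the two ends of the path at B3LYP-D3(BJ)/def2-SVP in the gas phase.

The calculation ends on a reaction energy that comes to -11.0 kcal/mol in electronic energy between the minima at the two ends of the path at ωB97M-V/def2-TZVP//B3LYP-D3(BJ)/def2-SVP in the gas phase.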